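Take `COC[N:7]=[N+:2]=[N-:3].C[C:4]#[C:9]Br>>COC[n:7]1[n:2][n:3][c:9](Br)[c:4]1C` and name what has to be made and broken: N7-C4 and N3-C9 form, while N7-N2, N2-N3 and C4-C9 stay between the same atoms and end up as ring bonds of the product. The step drawn here, read from left to right, is a 1,3-dipolar cycloaddition of an azide to an alkyne.

What are the two molecules? One is `COC[N:7]=[N+:2]=[N-:3]`, methoxymethyl azide. It holds a chain of three nitrogens, N7, N2 and N3, drawn with the double bonds N7-N2 and N2-N3, with a formal positive charge on N2 in the middle and a formal negative charge on N3 at the end. N7 is the nitrogen that carries the substituent, a methylene group joining it to the oxygen of a methoxy group. The other is `C[C:4]#[C:9]Br`, propyne with a bromine atom on its alkyne end. Its two reacting carbons, C4 and C9, are joined by the triple bond C4-C9. What sits on them? C4 bears a methyl group, and C9 bears the bromine atom.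

Which end meets which? N7, the substituted nitrogen, joins C4, the carbon with the methyl group. N3, the bare nitrogen, joins C9, the carbon with the bromine atom. At the saddle point, N7, N2, N3, C9 and C4 form a ring of five atoms.

And what is new in the product, `COC[n:7]1[n:2][n:3][c:9](Br)[c:4]1C`? It is a triazole, a ring of three nitrogens and two carbons, and the formal charges of the azide are gone. N7 now bears the methoxymethyl group and two ring bonds, C4 the methyl group, and C9 the bromine atom, while N2 and N3 carry no substituent.

Both barriers are electronic energies in the gas phase, counted from the separated molecules, on geometries from B3LYP-D3(BJ)/def2-SVP. 23.2 kcal/mol at B3LYP/def2-SVP, 15.8 kcal/mol at B3LYP-D3(BJ)/def2-SVP: this step's barrier moves by -7.4 kcal/mol between the two. Eight of ten of the 131 steps of its class computed alike show a move between -8.0 kcal/mol and -5.2 kcal/mol, with a median of -6.6 kcal/mol: this step lies inside that span. What to allow for on a next step of this class computed alike: 1.4 kcal/mol around the barrier at B3LYP/def2-SVP with the class's median added, as in eight of ten or more of these steps. This step's own sum, 16.6 kcal/mol, misses its barrier at B3LYP-D3(BJ)/def2-SVP by 0.8 kcal/mol: within the allowance; without the median added the miss is 7.4 kcal/mol; this step is itself among the 131 steps counted.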